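What happens in the step `C[S@:1](=[O:3])[C:2]1([CH2:6]c2ccccc2)CCC1>>C[S:1][OH:3].c1ccc([CH:6]=[C:2]2CCC2)cc1`: which bonds change, how far has each come at the transition state, and how high is the barrier?

The reactant holds a four-membered carbon ring. One ring atom, C2, carries the sulfur S1 and the side-chain carbon C6. S1 bears a methyl group and the oxygen O3. C6 bears a phenyl group and the hydrogen H6. The drawn products show what must change: H6-O3 forms, H6-C6 and C2-S1 break, S1-O3 drops to a single bond, and C6-C2 rises to a double bond. The step drawn here, read from left to right, is a sulfoxide syn elimination. By bond order is meant the Wiberg bond order in the IAO basis, by charge the IAO charge, at B3LYP-D3(BJ)/def2-SVP.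

The forecaster reasoned that a fully substituted carbon like C2 would gain by turning planar. It expected the phenyl group to spread out the character developing at C6 and to conjugate with the new double bond. The forecaster concluded that both effects would pull the barrier below that of a simple dialkyl sulfoxide. It reasoned that the long, polarizable C2-S1 bond would stretch readily. The forecaster expected the hydrogen transfer to stand nearer its midpoint, with much of H6-O3 still to form. The forecaster inferred that C2-S1 would be further along than H6-O3.

Now the transition state itself. The optimised structure has 1.29 Å for H6-O3 and 1.33 Å for H6-C6 and 2.40 Å for C2-S1 at the transition state. The reactant end supplies the comparison for the two breaking bonds, with H6-C6 measuring 1.10 Å at the reactant end of the path and C2-S1 measuring 1.89 Å. The product end has H6-O3 measuring 0.98 Å at the product end of the path. Concerning the oxygen-hydrogen distance, the blind forecast of 1.32 Å for H6-O3 at the transition state proved 0.03 Å too long, which counts as a hit. The forecast of 2.40 Å for C2-S1 proved exactly right, which counts as a hit.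

How far has each bond come? Around the moving hydrogen, the saddle point has H6-O3 with a bond order of 0.40 and H6-C6 with a bond order of 0.47. The carbon frame carries C6-C2 with a bond order of 1.28. H6-O3 has covered 48% of the way to its product bond order, and H6-C6 has covered 51% of the way to its product bond order. C2-S1 has covered 50% of the way to its product bond order. The blind forecast that C2-S1 would be further along than H6-O3 at the transition state stays open: the calculation does not settle it. For the hydrogen transfer, H6-C6 and H6-O3 are about equally far along at the transition state, and along the path H6-C6 and H6-O3 change together. On average the three forming and breaking bonds stand at 49% of their change in bond order at the transition state, and the transition state is central. The path runs in one stage.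

That leaves the energy. What follows is electronic energy at ωB97M-V/def2-TZVP on geometries from B3LYP-D3(BJ)/def2-SVP in the gas phase, with each barrier counted from the minimum at the reactant end of the path, wherever nothing else is named. The step has a barrier of 33.7 kcal/mol above the minimum at the reactant end of the path, in electronic energy at ωB97M-V/def2-TZVP//B3LYP-D3(BJ)/def2-SVP in the gas phase. The blind forecast of 26.0 kcal/mol for the barrier in electronic energy above the minimum at the reactant end of the path at ωB97M-V/def2-TZVP//B3LYP-D3(BJ)/def2-SVP in the gas phase proved 7.7 kcal/mol too low. The step closes with a reaction energy of 7.9 kcal/mol between the minima at the two ends of the path, in electronic energy at ωB97M-V/def2-TZVP//B3LYP-D3(BJ)/def2-SVP in the gas phase.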